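Start with the drawing and ask what is on it: `C[CH:7]=[N+:6]=[N-:2].CS(=O)(=O)[C:4](C)=[CH2:9]>>CS(=O)(=O)[C@@:4]1(C)[N:2]=[N:6][C@@H:7](C)[CH2:9]1`. C7 carries a methyl group and one hydrogen and stands at the head of the chain C7, N6, N2. C4 carries a methyl group and a methylsulfonyl group, while C9 is a bare methylene end. As drawn, from left to right, this step is a 1,3-dipolar cycloaddition of a diazo compound to an alkene. C7-C9 forms and N2-C4 forms. C9-C4 drops to a single bond and C7-N6 drops to a single bond. The product is drawn as a ring of five atoms.

What could be expected before any energy is known? The forecaster reasoned that the sulfonyl group would activate the alkene and narrow the electronic gap. It thought that the methyl group on the diazo carbon would slightly raise the reactivity of the dipole. The forecaster argued that the saddle point would have to pay for bending the linear diazo unit. It reasoned that C4 would charge a further price for carrying a methyl group and the sulfonyl group beside two new ring bonds. The forecaster judged that two pi bonds would be traded for two new sigma bonds. It concluded that losing the diazo unit and building a quaternary centre would take back part of that gain. It expected a net gain all the same.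

These are words so far. What has to be fixed before a number can be quoted? The level is ωB97M-V/def2-TZVP//B3LYP-D3(BJ)/def2-SVP in the gas phase, the energies are given in electronic energy and a barrier is counted from the separated molecules, unless something else is named.

How high, then, is the saddle point? The calculation gives a barrier of 7.9 kcal/mol in electronic energy above the separated molecules at ωB97M-V/def2-TZVP//B3LYP-D3(BJ)/def2-SVP in the gas phase. The blind forecast of 13.0 kcal/mol for the barrier in electronic energy above the separated molecules at ωB97M-V/def2-TZVP//B3LYP-D3(BJ)/def2-SVP in the gas phase was 5.1 kcal/mol too high.

But is the separated pair the one place to count from? The partners also form a complex, a minimum at the reactant end of the path. Here the climb stands at a barrier of 12.8 kcal/mol in electronic energy above the complex of the two partners at ωB97M-V/def2-TZVP//B3LYP-D3(BJ)/def2-SVP in the gas phase. How far apart do the two starting points lie? Counted from the complex of the two partners the barrier in electronic energy at B3LYP-D3(BJ)/def2-SVP in the gas phase is 8.0 kcal/mol higher than counted from the separated molecules. One caution: in a basis of this size each partner borrows the other's basis functions once the two are close, which lowers the complex and the transition state by a few kcal/mol against the separated molecules (basis-set superposition).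

Does the height stay put when the level changes? On the geometries optimised at B3LYP-D3(BJ)/def2-SVP, the saddle point's and those of the minima on both sides, the barrier in electronic energy above the separated molecules in the gas phase comes to 3.3 kcal/mol at B3LYP-D3(BJ)/def2-SVP, 5.8 kcal/mol at M06-2X/6-311+G(d,p), 7.1 kcal/mol at ωB97X-D/def2-SVP and 7.9 kcal/mol at ωB97M-V/def2-TZVP. Set against the geometry's own level, what moves? From B3LYP-D3(BJ)/def2-SVP to M06-2X/6-311+G(d,p)//B3LYP-D3(BJ)/def2-SVP the barrier, counted from the separated molecules, rises by 2.5 kcal/mol; both barriers are in electronic energy in the gas phase. From B3LYP-D3(BJ)/def2-SVP to ωB97X-D/def2-SVP//B3LYP-D3(BJ)/def2-SVP the barrier, counted from the separated molecules, rises by 3.8 kcal/mol; both barriers are in electronic energy in the gas phase.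

Last, where does the step lead? The calculation finds a reaction energy of -44.4 kcal/mol in electronic energy between the separate, relaxed molecules of the two sides at ωB97M-V/def2-TZVP//B3LYP-D3(BJ)/def2-SVP in the gas phase. The blind forecast of -37.0 kcal/mol for the reaction energy in electronic energy between the separate, relaxed molecules of the two sides at ωB97M-V/def2-TZVP//B3LYP-D3(BJ)/def2-SVP in the gas phase was 7.4 kcal/mol too high. The path itself has a reaction energy of -39.5 kcal/mol in electronic energy between the minima at the two ends of the path at ωB97M-V/def2-TZVP//B3LYP-D3(BJ)/def2-SVP in the gas phase. Its ends also carry a reaction energy of -33.3 kcal/mol in electronic energy between the minima at the two ends of the path at B3LYP-D3(BJ)/def2-SVP in the gas phase.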